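The bonds to make in `CC(=O)[N-:5][N+:6](C)=[CH2:3].C[Se][CH:1]=[CH2:7]>>C[Se][C@@H:1]1[N:5](C(C)=O)[N:6](C)[CH2:3][CH2:7]1` are C3-C7 and N5-C1.

The step drawn here, read from left to right, is a 1,3-dipolar cycloaddition of an azomethine imine to an alkene.

The azomethine imine on the left is a chain of three atoms: C3, N6 and N5. C3 is a methylene end, double-bonded to N6. N6 carries a methyl group and the formal positive charge. N5 is joined to N6 by a single bond, and it carries an acetyl group and the formal negative charge. The alkene partner has two carbons: C7 is a terminal methylene, and C1 bears one hydrogen and a methylseleno group, attached through selenium. The new C3-C7 bond joins the two methylene carbons. The new N5-C1 bond joins the acetyl-bearing nitrogen to the carbon that holds selenium. Nothing in the drawing breaks outright. C3-N6 drops to a single bond, and C7-C1 drops to a single bond. Both formal charges are gone on the product side. The product is a five-membered ring with two neighbouring nitrogens. In that ring, C1 is a stereocentre, drawn as one defined configuration.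

The energies are electronic, in the gas phase; the geometries come from B3LYP-D3(BJ)/def2-SVP and stay the same at both levels; reaction energies are differences between the separate, relaxed molecules of the two sides. The reaction energy of this step is -40.4 kcal/mol at B3LYP/def2-SVP, -49.5 kcal/mol at B3LYP-D3(BJ)/def2-SVP, a shift of -9.1 kcal/mol. Over 238 counted steps of this class, the shift has a median of -8.8 kcal/mol, eight of ten from -10.7 kcal/mol to -7.3 kcal/mol; among those counted, this step lies inside that span. Given a further step of the class, the class's rule gives that step's reaction energy at B3LYP-D3(BJ)/def2-SVP as the one at B3LYP/def2-SVP less 8.8 kcal/mol, allowing 1.9 kcal/mol, as far as that span reaches from the median; the margin tells how well the one level can stand in for the other in this class, not how accurate either is. On this step: -40.4 kcal/mol less 8.8 kcal/mol gives -49.2 kcal/mol, where B3LYP-D3(BJ)/def2-SVP gives -49.5 kcal/mol; the difference, 0.3 kcal/mol, is inside the margin.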